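Start with the bonds that have to be made and broken in `[CH3:3][OH:5].c1ccc(/[N:4]=[CH:6]/c2ccco2)cc1>>[CH2:3]=[O:5].c1ccc([NH:4][CH2:6]c2ccco2)cc1`: H3-C6 and H5-N4 form, H3-C3 and O5-H5 break. The step drawn here, read from left to right, is an uncatalysed transfer of two hydrogens from an alcohol to an imine. Which atom carries what? Look at the left side. In the alcohol `[CH3:3][OH:5]`, C3 holds H3 and O5 holds H5. In the imine `[CH:6](=[N:4]\c1ccccc1)/c1ccco1`, N4 carries a benzene ring, C6 carries a five-membered ring with an oxygen in it, and a double bond joins the two atoms. Where does each hydrogen go? H3 moves from C3 to C6, and H5 moves from O5 to N4. Now look at the heavy atoms: C3-O5 rises to a double bond, and C6-N4 drops to a single bond. On the right you are left with `C=O` and `c1ccc(NCc2ccco2)cc1`.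

The calculation locates a saddle point for this step. That saddle point and the minima on both sides were optimised at B3LYP-D3(BJ)/def2-SVP, and every other level you meet today is a single point on those geometries. Three questions stand open. How high is the saddle point at the level of its geometry? What does each further level give for the barrier? And what does each give for the reaction energy?

Now the energies. Unless something else is named, an energy here is an electronic energy at B3LYP-D3(BJ)/def2-SVP in the gas phase, and a barrier is counted from the separated molecules. How high, then? You are looking at a barrier in electronic energy above the separated molecules at B3LYP-D3(BJ)/def2-SVP in the gas phase that comes to 20.1 kcal/mol. For the step as a whole, the calculation has a reaction energy of 0.3 kcal/mol in electronic energy between the separate, relaxed molecules of the two sides at B3LYP-D3(BJ)/def2-SVP in the gas phase.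

Take the next single point on those geometries: it delivers a barrier in electronic energy above the separated molecules at M06-2X/def2-TZVP//B3LYP-D3(BJ)/def2-SVP in the gas phase that comes to 31.3 kcal/mol. The step as a whole comes out with a reaction energy of 1.6 kcal/mol in electronic energy between the separate, relaxed molecules of the two sides at M06-2X/def2-TZVP//B3LYP-D3(BJ)/def2-SVP in the gas phase. What is the shift? Set against B3LYP-D3(BJ)/def2-SVP, M06-2X/def2-TZVP//B3LYP-D3(BJ)/def2-SVP raises the barrier, counted from the separated molecules, by 11.1 kcal/mol, both in electronic energy in the gas phase.

Then comes another single point on those geometries, and here you read a barrier in electronic energy above the separated molecules at ωB97M-V/def2-TZVP//B3LYP-D3(BJ)/def2-SVP in the gas phase that comes to 30.4 kcal/mol. For the step as a whole you get a reaction energy of -0.1 kcal/mol in electronic energy between the separate, relaxed molecules of the two sides at ωB97M-V/def2-TZVP//B3LYP-D3(BJ)/def2-SVP in the gas phase. And the shift? Set against B3LYP-D3(BJ)/def2-SVP, ωB97M-V/def2-TZVP//B3LYP-D3(BJ)/def2-SVP raises the barrier, counted from the separated molecules, by 10.2 kcal/mol, both in electronic energy in the gas phase.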